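`CO[C@@H:8]1[C:3](=O)[CH:6]=[C:2]1O[Si](C)(C)C>>CO/[CH:8]=[C:2](/O[Si](C)(C)C)[CH:6]=[C:3]=O`

`CO[C@H:8]1[C:3](=O)[CH:6]=[C:2]1c1ccc(C)cc1>>CO/[CH:8]=[C:2](/c1ccc(C)cc1)[CH:6]=[C:3]=O`

Each of the two reactions drawn here, read from left to right, is an electrocyclic ring opening of a cyclobutenone to a vinylketene.

One group is swapped: the substituent on C2 is a trimethylsiloxy group, attached through its oxygen, in the trimethylsiloxy member, and a 4-methylphenyl group, attached through an aromatic ring carbon, in the 4-methylphenyl member. The connectivity is otherwise the same in both. Each reactant is built on a four-membered carbon ring. Going round that ring: C8 carries a methoxy group and a hydrogen, C3 is the ketone carbon, C6 carries a hydrogen, and C2 carries the swapped group and is double-bonded to C6.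

The bond changes are the same in both reactions. C3-C8 breaks, and that opens the ring. C6-C2 drops to a single bond. C3-C6 rises to a double bond. C2-C8 rises to a double bond. No bond forms between atoms that start apart.

The swapped group sits on C2, which is next to C8, one end of the breaking bond; C2 itself is bonded to C8 and C6 on both sides of the arrow. Each product is an open chain: C3 is the ketene carbon, double-bonded to oxygen and C6, and C8 keeps its methoxy group.

The geometries come from the gas phase for both media; either member's barrier starts from the reactant at its lowest located minimum; at 1.0 kcal/mol or less a gap counts as too close to call; the kind of energy and the level stay the same throughout: electronic energy, at B3LYP-D3(BJ)/def2-SVP.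

In the gas phase, the trimethylsiloxy member has a barrier of 35.2 kcal/mol and the 4-methylphenyl member one of 33.4 kcal/mol; between the two lies a gap of 1.8 kcal/mol, the 4-methylphenyl member being the lower.

The barriers in a conductor-like polarizable continuum model of toluene are 35.3 kcal/mol for the trimethylsiloxy member and 34.1 kcal/mol for the 4-methylphenyl member; the gap is 1.2 kcal/mol, and the lower barrier is the 4-methylphenyl member's.

Set against the gas phase, the conductor-like model of toluene moves the trimethylsiloxy member's barrier by +0.1 kcal/mol and the 4-methylphenyl member's by +0.7 kcal/mol; the gap, the 4-methylphenyl member's barrier less the trimethylsiloxy member's, goes from -1.8 kcal/mol to -1.2 kcal/mol: a move of 0.6 kcal/mol.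

For the 350 pairs counted in this class, which 307 reactions make up, the same change of medium moves a barrier by 0.8 kcal/mol in the median and a pair's gap by 0.2 kcal/mol, sizes without sign; eight of ten gaps move by 0.4 kcal/mol or less; of the 237 pairs whose gap is called in the gas phase, the order in the conductor-like model of toluene is the same in 224, the reverse in none and too close to call in 13; the count takes in this pair too.

Where a further pair of the class comes in, carry the gap over from the gas phase to the conductor-like model of toluene unchanged and allow 0.4 kcal/mol, which covers eight cases of ten; against a gap's 0.2 kcal/mol, a barrier's own median move is 0.8 kcal/mol: twice as much or more; the 0.4 kcal/mol comes from the spread of the gaps' moves and says nothing of the error of the continuum model.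

The gap of this pair moves by 0.6 kcal/mol, which lies beyond the 0.4 kcal/mol that covers eight cases of ten; and the order stands: the lower barrier is the 4-methylphenyl member's in the gas phase and in the conductor-like model of toluene.

How often such an estimate holds was counted on some computed cases of the class; for further cases it may hold less often.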